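On first seeing the two molecules, the forecaster thought of a cycloaddition in which a three-nitrogen unit and a carbon-carbon double bond close a ring through one transition state. You can follow that thought on the drawn structures yourself. Here is the reaction with its labels: `N#CC[N:5]=[N+:4]=[N-:9].CC(C)(C)[CH:7]=[CH2:1]>>CC(C)(C)[C@H:7]1[N:9]=[N:4][N:5](CC#N)[CH2:1]1`. To fix the names, partner A is `N#CC[N:5]=[N+:4]=[N-:9]`, which bears N4, N5 and N9, and partner B is `[CH2:1]=[CH:7]C(C)(C)C`, which bears C1 and C7. N5 carries the cyanomethyl group, N4 sits in the middle, and N9 is the terminal nitrogen. C1 is the methylene end of the alkene, and C7 bears the tert-butyl group. N5-C1 forms and N9-C7 forms, so the product holds a ring of five atoms with the tert-butyl group on C7 and the cyanomethyl group on N5.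

How high did the forecaster set the climb? The forecaster reasoned that neither molecule was activated for the other. In the forecaster's view the alkene had only an alkyl group to offer, and the forecaster judged that the cyano group would act only weakly through its saturated carbon. Such a pairing was expected to need thermal activation. The forecaster assumed that the cost of bringing the two molecules together would already be paid in the complex, so the barrier counted from there should be high but short of extreme.

What about the two new bonds? The forecaster argued that the tert-butyl group on C7 would get in the way of N9, so that N9-C7 should stay longer at the transition state. The open methylene carbon C1 was expected to let N5 come closer, and the forecaster thought that C1 would also carry the larger frontier-orbital coefficient. The forecaster concluded that the tert-butyl group should add something to the barrier as well. And where on the path? The forecaster pictured both new bonds as still long and the nitrogen unit as only partly bent, and it reasoned that the transition state would sit in the middle of the path.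

Now to the calculation, and you should take the geometry of the saddle point to begin with. The reacting atoms form a ring of five atoms there. On the methylene side the optimised structure has an N5-C1 distance of 2.19 Å at the transition state. For this contact, the forecast of 2.20 Å for N5-C1 came out 0.01 Å too long, which counts as a hit. On the side of the tert-butyl group you find an N9-C7 distance of 2.19 Å. The forecast of 2.32 Å for N9-C7 came out 0.13 Å too long, which counts as a hit. For scale, the finished ring shows an N5-C1 distance of 1.46 Å at the product end of the path and an N9-C7 distance of 1.49 Å.

How is the energy counted? A word on conventions: barriers are counted from the complex of the two partners; unless something else is named they are given in electronic energy, in the gas phase, at ωB97M-V/def2-TZVP//B3LYP-D3(BJ)/def2-SVP. The climb to the saddle point comes out as a 22.7 kcal/mol barrier in electronic energy above the complex of the two partners at ωB97M-V/def2-TZVP//B3LYP-D3(BJ)/def2-SVP in the gas phase. Set against that number, the blind forecast of 23.0 kcal/mol for the barrier in electronic energy above the complex of the two partners at ωB97M-V/def2-TZVP//B3LYP-D3(BJ)/def2-SVP in the gas phase came out 0.3 kcal/mol too high, which counts as a hit.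

How far have the bonds come at that point? You need a measure for it: the bond orders are of Wiberg's kind, in the IAO basis and the charges are IAO charges, at B3LYP-D3(BJ)/def2-SVP. In these terms N5-C1 stands at 31% of its change in bond order at the transition state, and N9-C7 stands at 34% of its change in bond order. The bonds inside the two partners can be read in the same way: the nitrogen unit has N5-N4 with a bond order of 1.40 and N4-N9 with a bond order of 2.12, and the alkene has C1-C7 with a bond order of 1.58. Over both new bonds, the two forming bonds have made 32% of their change in bond order on average. As to the place of the saddle point on the path, the blind forecast that the transition state would be central does not hold: this is an early transition state.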